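In the reactant `CC[C@@H]1[C@H:5]2[N:4]=[N:2][C@:3](C)([N:8]=[N:6]2)[C@@H]1C=O`, C3 bears a methyl group, and the ring carbon next to it bears the aldehyde group. C5 bears a hydrogen, and its carbon neighbour carries the ethyl group. C3 and C5 are the two bridgeheads of the bicyclic skeleton. Three bridges link them: the nitrogen pair N2 and N4, the nitrogen pair N6 and N8, and the two carbons with the aldehyde and ethyl groups. Any two of these bridges close a six-membered ring.

Two bonds must break, C3-N8 and N6-C5. The N8-N6 bond rises to a triple bond, and that pair leaves as `N#N`. In the ring that stays, C3-N2 rises to a double bond, C5-N4 rises to a double bond, and N4-N2 drops to a single bond. The six-membered ring that remains is `CC[C@@H]1C=NN=C(C)[C@@H]1C=O`.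

From these structures one would expect the two bridgeheads to differ. The forecaster reasoned that the methyl group and the neighbouring carbons would stabilise developing electron deficiency or radical character at C3 better than the lone hydrogen would at C5. The forecaster expected C3-N8 to change before N6-C5. The forecaster pictured one saddle point with no intermediate, so the path should run in a single stage. The forecaster thought that the strong release of energy should pull the transition state toward the reactant side, but the need to stretch both bonds should keep it near the middle. The forecaster concluded that the transition state would be central. The forecaster argued that two carbon-nitrogen bonds would have to weaken before the new triple bond and the conjugation paid back, and it guessed the height of the barrier on that argument.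

What follows is electronic energy at B3LYP-D3(BJ)/def2-SVP in the gas phase wherever nothing else is named, with each barrier counted from the minimum at the reactant end of the path. By bond order is meant the Wiberg bond order in the IAO basis. The two carbon-nitrogen bonds are the place to look in the molecule, starting at the reactant end: at 1% of the stretch of the path in which the bonds change the electronic energy at B3LYP-D3(BJ)/def2-SVP in the gas phase is 1.7 kcal/mol above the minimum at the reactant end of the path, with C3-N8 at 1.54 Å (bond order 0.90), N6-C5 at 1.50 Å (0.94).

Where along the path does the summit stand? The transition state lies at 31% of the stretch of the path in which the bonds change. How long are the two carbon-nitrogen bonds at that summit? In the calculation, at 31% of the stretch of the path in which the bonds change the electronic energy at B3LYP-D3(BJ)/def2-SVP in the gas phase is 10.7 kcal/mol above the minimum at the reactant end of the path, with C3-N8 at 1.86 Å (bond order 0.53), N6-C5 at 1.78 Å (0.58). This saddle point carries a 10.7 kcal/mol barrier in electronic energy above the minimum at the reactant end of the path at B3LYP-D3(BJ)/def2-SVP in the gas phase. Beside it stands a 13.9 kcal/mol barrier in electronic energy above the minimum at the reactant end of the path at ωB97M-V/def2-TZVP//B3LYP-D3(BJ)/def2-SVP in the gas phase. For the height of the climb, the blind forecast of 30.0 kcal/mol for the barrier in electronic energy above the minimum at the reactant end of the path at B3LYP-D3(BJ)/def2-SVP in the gas phase was 19.3 kcal/mol too high.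

How do the two bonds compare in their progress? Each can be located on the path, and C3-N8 reaches half of its change at 34% of the stretch of the path in which the bonds change. For the other bond, N6-C5 reaches half of its change at 37% of that stretch. At the summit itself the calculation places them like this: at the transition state, C3-N8 and N6-C5 are about equally far along. The blind forecast that C3-N8 would change before N6-C5 along the path stays open: the calculation does not settle it.

Beyond the saddle point, the same two bonds are again the place to look as the dinitrogen unit departs: at 75% of the stretch of the path in which the bonds change the electronic energy at B3LYP-D3(BJ)/def2-SVP in the gas phase is 9.0 kcal/mol below the minimum at the reactant end of the path, with C3-N8 at 2.27 Å (bond order 0.10), N6-C5 at 2.25 Å (0.12). On the place of the saddle point, the blind forecast that the transition state would be central holds: judged by how far the bond changes have come, the transition state is central. The forecast that the path would run in one stage holds: along the path the bonds change in one stage.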